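The reaction as drawn, `COC(=O)O[C:9]1=[CH:7][C@H:4](C)[O:1][C:5](=O)[CH2:8]1>>COC(=O)O[C:9](/[CH:7]=[CH:4]\C)=[CH2:8].O=[C:5]=[O:1]`, carries a methyl carbonate on C9, joined through its oxygen, and a methyl group on C4, while C8 is a plain methylene between C9 and the lactone carbonyl carbon C5. The step drawn here, read from left to right, is a retro-hetero-Diels-Alder loss of carbon dioxide from a 3,6-dihydro-2-pyranone to a diene.

The reactant is a single six-membered ring with one oxygen in it, a cyclic ester. Going round it, C5 carries the carbonyl oxygen and is bonded to the ring oxygen O1, O1 is bonded to C4, C4 to C7, C7 is double-bonded to C9, and C9 is bonded to the methylene C8, which is bonded to C5. C4 is the one stereocentre, and it holds a hydrogen, the methyl group, O1 and C7. C7 holds one hydrogen. The carbonyl and methoxy group of the carbonate stand unchanged on both sides of the arrow, and no hydrogen moves: C8 keeps its two, C7 and C4 one each.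

Two ring bonds break: C8-C5 breaks and C4-O1 breaks. That opens the ring and releases C5, with O1 and the carbonyl oxygen, as carbon dioxide, in which O1-C5 rises to a double bond. The four remaining ring carbons stay joined as a chain: C8-C9 rises to a double bond, C7-C4 rises to a double bond, and C9-C7 drops to a single bond. The new diene has C8 as a terminal methylene and the carbonate on C9. The stereocentre at C4 is gone, and C4 now holds its hydrogen and methyl group on a double bond drawn cis.

Electronic energies in the gas phase, barriers from the reactant at its lowest located minimum; both levels on geometries from B3LYP-D3(BJ)/def2-SVP. The barrier of this step: 48.5 kcal/mol at M06-2X/def2-TZVP; 47.3 kcal/mol at ωB97M-V/def2-TZVP; the move, -1.2 kcal/mol. Its class, 476 steps computed alike, has a median of -1.4 kcal/mol for that change, with eight of ten from -1.8 kcal/mol to -0.9 kcal/mol: this step lies inside that span. Add the class's median to a barrier at M06-2X/def2-TZVP: in eight of ten or more of these steps the sum lay within 0.5 kcal/mol of the barrier at ωB97M-V/def2-TZVP; on a next step of the class allow for as much. For this step too the sum came within the allowance: 47.1 kcal/mol, 0.2 kcal/mol from its barrier at ωB97M-V/def2-TZVP.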